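A student asks: for `n1c[c:5](c(cc1)CCCOc1cccnc1Oc1cc(Cl)cc(Cl)c1)[O-:8].C[CH2:9][Br:2]>>C(Cc1[c:5](cncc1)[O:8][CH2:9]C)COc1c(nccc1)Oc1cc(Cl)cc(Cl)c1.[Br-:2]`, which number is "the barrier", when I keep meeting several for the same step?

Look at the bonds before any number. O8-C9 forms and C9-Br2 breaks. On the left, O8 carries the negative charge and sits on the ring carbon C5, while C9 is the methylene carbon of the bromoethane, bonded to Br2. On the right, O8 is bonded to both C5 and C9, and Br2 stands alone as an anion. In kind, the step is an SN2 attack on an alkyl halide by an aryloxide.

Three things are open. How high does the saddle point of this step stand? Does that height change when we change the kind of energy? And does it change when we change the zero?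

We need a convention before any energy can mean something: barriers count from the separate molecules, as gas-phase electronic energy, where nothing else is named. Behind energies and coordinates stands a neural network potential named OrbMol v2.

On that footing, the substrate and the bromoethane face a barrier of 3.8 kcal/mol above the separate molecules, in electronic energy. The barrier comes from a single initial conformer.

Now take the kind of energy. The treatment of low modes after Grimme gives each vibration an entropy between that of a harmonic oscillator and that of a free rotor, closer to the rotor the softer the vibration, while zero-point energy and enthalpy stay harmonic. Free energy (low modes treated after Grimme, 298 K, 1 atm) in place of electronic energy raises the barrier from the separated molecules by 13.7 kcal/mol. The same two partners then face a barrier of 17.5 kcal/mol above the isolated molecules, in free energy.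

Next, take the zero. The two molecules can be counted apart from each other, or as the bound pair that they form on the reactant side, which is a minimum of its own. The saddle point, seen from that pair, has a barrier of 14.6 kcal/mol above the complex of both partners, in electronic energy. From the complex of both partners the electronic barrier is 10.8 kcal/mol higher than from the isolated molecules. The companion figure for that pair is a barrier of 14.8 kcal/mol above the two partners' complex, in free energy. The potential imitates ωB97M-V/def2-TZVPD.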